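What happens along the path of this step, `N#C[C:3]1=[C:11](C#N)[C@@:9]2(C3OCCO3)[CH:8]=[CH:1][C@@H:7]1[CH2:6][CH2:10]2>>N#C[c:3]1[c:11](C#N)[c:9](C2OCCO2)[cH:8][cH:1][cH:7]1.[CH2:6]=[CH2:10]`?

Let us start at the reactant end, with `N#C[C:3]1=[C:11](C#N)[C@@:9]2(C3OCCO3)[CH:8]=[CH:1][C@@H:7]1[CH2:6][CH2:10]2`. Read the labels round the skeleton. C7 and C9 are the two bridgeheads, and three bridges join them. One bridge is C3 and C11, joined by a double bond and carrying one cyano group each. Another is C1 and C8, also joined by a double bond. The third is C6 and C10, two methylene carbons joined by a single bond. Any two of these bridges close a six-membered ring. C7 carries a hydrogen, and C9 carries a separate ring holding two oxygen atoms. So C9 is bonded to C8, C11, C10 and the carbon of that ring, while C7 is bonded to C1, C3, C6 and its hydrogen.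

On the right stand `N#C[c:3]1[cH:7][cH:1][cH:8][c:9](C2OCCO2)[c:11]1C#N` and `[CH2:6]=[CH2:10]`. The arene ring holds C3, C11, C9, C8, C1 and C7. The cyano groups stay on C3 and C11, and the ring with the two oxygen atoms stays on C9. Two bonds break: C9-C10 and C7-C6. C6-C10 rises to a double bond, and C6 and C10 leave as the alkene.

The step drawn here, read from left to right, is a retro-Diels-Alder loss of an alkene from a bicyclooctadiene to an arene.

For the path itself, two conventions come in. What follows is electronic energy at B3LYP-D3(BJ)/def2-SVP in the gas phase wherever nothing else is named, with each barrier counted from the minimum at the reactant end of the path. Charges are IAO charges and bond orders are Wiberg bond orders in the IAO basis.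

Our attention goes to C9-C10 and C7-C6. At 4% of the stretch of the path in which the bonds change the electronic energy at B3LYP-D3(BJ)/def2-SVP in the gas phase is 8.2 kcal/mol above the minimum at the reactant end of the path, with C9-C10 at 1.73 Å (bond order 0.87), C7-C6 at 1.67 Å (0.90).

Where does the transition state lie? The transition state comes at 45% of the stretch of the path in which the bonds change. Judged by how far the bond changes have come, the transition state is central. For the energy of that saddle point, the calculation finds a barrier in electronic energy above the minimum at the reactant end of the path at B3LYP-D3(BJ)/def2-SVP in the gas phase that comes to 31.2 kcal/mol. Beside it stands a barrier in electronic energy above the minimum at the reactant end of the path at ωB97M-V/def2-TZVP//B3LYP-D3(BJ)/def2-SVP in the gas phase that comes to 37.7 kcal/mol.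

Do C9-C10 and C7-C6 change together, or does one bond go before the other? Along the path C9-C10 and C7-C6 change together. At the transition state, C9-C10 and C7-C6 are about equally far along. In numbers, C9-C10 reaches half of its change at 43% of the stretch of the path in which the bonds change, and C7-C6 reaches half of its change at 44% of that stretch. Along the path the bonds change in one stage.

Now turn again to C9, C10, C7 and C6, the atoms of the two breaking bonds. At 96% of the stretch of the path in which the bonds change the electronic energy at B3LYP-D3(BJ)/def2-SVP in the gas phase is 13.8 kcal/mol above the minimum at the reactant end of the path, with C9-C10 at 2.59 Å (bond order 0.06), C7-C6 at 2.65 Å (0.05).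

The point at 96% of that stretch is not the path's end: its energy stands 14.5 kcal/mol above the minimum at the product end of the path. For the step as drawn, the calculation gives a -0.7 kcal/mol reaction energy in electronic energy between the minima at the two ends of the path at B3LYP-D3(BJ)/def2-SVP in the gas phase. With the geometries unchanged, a better level, ωB97M-V/def2-TZVP, gives this step a reaction energy of +3.9 kcal/mol. In electronic energy the step is therefore uphill, not downhill.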